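Which bonds are gone, which are new, and what sits at the reacting atoms in the step `C[Si](C)(C)[C:5]1=[CH:2][C@@H:11]2[O:4][C:8](=O)[C@@:7]1(F)[CH:10]=[CH:9]2>>O=[C:8]=[O:4].C[Si](C)(C)[c:5]1[c:7](F)[cH:10][cH:9][cH:11][cH:2]1`?

C7 carries a fluorine atom and is bonded to C8, the carbonyl carbon; its neighbour C5 carries the trimethylsilyl group. C11 carries one hydrogen and is bonded to the ring oxygen O4, and its neighbour C2 also carries one hydrogen. As drawn, from left to right, this step is a retro-Diels-Alder loss of carbon dioxide from the bicyclic adduct of a 2-pyrone and an alkyne.

The reactant is a bicycle with C7 and C11 as its bridgeheads, spanned by three bridges: C5 and C2, joined by a double bond; C10 and C9, joined by a double bond; and C8 and O4, an ester link in which C8 also bears the carbonyl oxygen. The product side holds two molecules: carbon dioxide, and a benzene ring with the fluorine atom and the trimethylsilyl group on neighbouring carbons. C7-C8 breaks and C11-O4 breaks; the ester bridge leaves the bicycle as carbon dioxide. O4-C8 rises to a double bond. Between atoms that stand apart in the reactant, no bond forms. C5-C2 and C10-C9, drawn double in the reactant, and C7-C10, C7-C5, C9-C11 and C11-C2, drawn single there, are bonds of the benzene ring in the product.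

Both levels are run on one set of geometries, from B3LYP-D3(BJ)/def2-SVP; electronic energies in the gas phase are used throughout; a reaction energy is the difference between the separate, relaxed molecules of the two sides. This step's reaction energy is -49.0 kcal/mol at B3LYP-D3(BJ)/def2-SVP and -54.2 kcal/mol at B3LYP-D3(BJ)/def2-TZVP; that is a shift of -5.2 kcal/mol. Among the 367 steps counted for this class, the same change of level shifts the reaction energy by -5.2 kcal/mol in the median, by -6.1 kcal/mol to -4.8 kcal/mol in eight of ten; this step is among those counted and lies inside that span. For a further step of this class, the class's rule gives that step's reaction energy at B3LYP-D3(BJ)/def2-TZVP as the one at B3LYP-D3(BJ)/def2-SVP less 5.2 kcal/mol, allowing 0.9 kcal/mol, that span's farthest reach from its median; what the margin covers is the shift's spread among the counted steps, not the error of either level. Worked on this step, -49.0 kcal/mol less 5.2 kcal/mol makes -54.2 kcal/mol: the value at B3LYP-D3(BJ)/def2-TZVP, to the tenth. This step's reaction energy is better taken from ωB97M-V/def2-TZVP, which on the same geometries gives -45.1 kcal/mol.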